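Look at the board, class, and read what is drawn: `O1[C@@H](n2cc(c(=O)[nH:8][c:1]2=[O:6])C(C)C)C[C@@H]([C@H]1CO)O.C[OH:5]>>OC[C@@H]1[C@@H](O)C[C@@H](O1)n1cc(c([n:8][c:1]1[OH:6])=O)C(C)C.C[OH:5]`. What happens here is a proton shift from a nitrogen to the oxygen of the carbonyl group beside it, with methanol carrying the proton. On the left the substrate has H8 on the ring nitrogen N8, and its neighbour C1 carries O6. The methanol carries H5 on O5. On the right the former H5 stands on O6, N8 has lost H8, and O5 carries the former H8. You can read four changes off the drawing: O6-H5 and H8-O5 form, while N8-H8 and H5-O5 break.

What would you say about this step from the drawing alone? The forecaster was given the structures, the bonds that change, the method and what was asked, and no number. The forecaster pictured O5 giving H5 to O6 and taking H8 from N8 in one concerted step. The forecaster reasoned that this methanol bridge would cost far less than a direct shift from N8 to O6. It thought that the oxygen of methanol would carry charge well, and that this should lower the barrier a little. The isopropyl group and the sugar were thought to be remote from the change.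

And the geometry? The forecaster expected an uneven shift. Oxygen should be the stronger partner for a proton, so H5 should have moved largely onto O6 at the transition state. O6-H5 should then be only modestly longer than a normal hydroxyl bond. The forecaster pictured H8 shared about evenly between N8 and O5.

Now to the calculation. The neural network potential OrbMol v2 yielded both geometries and energies. The potential was trained to match ωB97M-V/def2-TZVPD. A small network taught on like steps at the potential's target DFT level adjusted the electronic energies and left the geometries unchanged. Energies are gas-phase electronic energy, counted from the partners' complex.

How high is the climb? You face a barrier that comes to 20.2 kcal/mol. The blind guess of 18.0 kcal/mol for the barrier lay 2.2 kcal/mol too low. And the balance of the whole step? As drawn, it has a reaction energy that comes to 13.6 kcal/mol from the first minimum to the last, where the products remain together as one complex. The start is one located arrangement of the partners, in one conformer, which need not be the lowest.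

Where does H5 stand at the saddle point? The calculation sets O6-H5 at 1.00 Å at the end of the path beside O6-H5 at 1.26 Å at the transition state. The forecast of 1.14 Å for O6-H5 turned out 0.12 Å too short. On the methanol side you compare H5-O5 at 0.97 Å in the path's first minimum with H5-O5 of length 1.17 Å in the transition structure.

How are the bonds around H5 shared out? Wiberg bond orders were computed with GFN2-xTB. Here you read an O6-H5 bond order of 0.35 at the saddle, beside an H5-O5 bond order of 0.48. Around C1 the same structure shows a C1-N8 bond order of 1.36 and a C1-O6 bond order of 1.34.

Now turn to H8. The computed structures give H8-O5 measuring 0.98 Å in the path's last minimum and H8-O5 at 1.13 Å in the transition structure. O6-H5 at the saddle, 1.26 Å, is longer than H8-O5, 1.13 Å. Around this hydrogen you find an H8-O5 bond order of 0.56 at the saddle and an N8-H8 bond order of 0.30. So H8 has moved further towards O5 than in the roughly even sharing that the forecaster pictured.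

One bond remains, the one that holds H8 on the ring nitrogen. The optimised structures set N8-H8 at 1.02 Å at the reactant end beside N8-H8 of length 1.39 Å in the transition structure. The forecast of 1.30 Å for N8-H8 was 0.09 Å too short. Electronic energies hold no zero-point energy, while a hydrogen moves in this step.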